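The trimethylsiloxy member is drawn as `C[Si](C)(C)O[C:5]1=[CH:9][C@@H:1](C)[S:8](=O)(=O)[CH2:2]1>>C[Si](C)(C)O[C:5](/[CH:9]=[CH:1]/C)=[CH2:2].O=[S:8]=O`, and the acetoxy member as `CC(=O)O[C:5]1=[CH:9][C@H:1](C)[S:8](=O)(=O)[CH2:2]1>>CC(=O)O[C:5](/[CH:9]=[CH:1]/C)=[CH2:2].O=[S:8]=O`. Each of the two reactions drawn here, read from left to right, is a cheletropic loss of sulfur dioxide from a 3-sulfolene to a diene.

Common to both members is a five-membered cyclic sulfone with one methyl group and one double bond in the ring. Sulfur S8 carries two oxo oxygens and is bonded to C1 and C2. C1 bears the methyl group and is joined to C9, C2 is a methylene carbon joined to C5, and the ring double bond is C9-C5. In both reactions C1-S8 and C2-S8 break in the same step, and no new bond forms between atoms that were apart. C1-C9 rises to a double bond, C5-C2 rises to a double bond, and C9-C5 drops to a single bond. The one group that differs stands on C5, attached through oxygen in each case: the trimethylsiloxy group in the one member, the acetoxy group in the other. C5 itself neither forms nor breaks a bond as drawn; it is bonded directly to C2, one of the two carbons that part from S8, and C9 lies between it and C1, the other. The products are sulfur dioxide, made up of S8 and its two oxygens, and an open-chain diene that keeps the group on C5, with C2 as its methylene end and the methyl group on C1 at the other end.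

The two barriers have the same kind of zero: the reactant at its lowest located minimum; both levels use one set of geometries, optimised at B3LYP-D3(BJ)/def2-SVP; electronic energy and the gas phase apply to every barrier here; which barrier is the lower is said only for gaps over 1.0 kcal/mol. At B3LYP-D3(BJ)/def2-SVP, the trimethylsiloxy member has a barrier of 15.1 kcal/mol and the acetoxy member one of 19.2 kcal/mol; the gap is 4.1 kcal/mol, and the lower barrier is the trimethylsiloxy member's. The barriers at ωB97M-V/def2-TZVP are 29.4 kcal/mol for the trimethylsiloxy member and 32.3 kcal/mol for the acetoxy member; the trimethylsiloxy member's is the lower by 2.9 kcal/mol. The change from B3LYP-D3(BJ)/def2-SVP to ωB97M-V/def2-TZVP moves the trimethylsiloxy member's barrier by +14.3 kcal/mol and the acetoxy member's by +13.1 kcal/mol; the gap, the acetoxy member's barrier less the trimethylsiloxy member's, goes from +4.1 kcal/mol to +2.9 kcal/mol: a move of 1.2 kcal/mol. For the 438 pairs counted in this class, which 294 reactions make up, the same change of level moves a barrier by 13.9 kcal/mol in the median and a pair's gap by 0.6 kcal/mol, sizes without sign; eight of ten gaps move by 1.2 kcal/mol or less; of the 266 pairs with a called gap at B3LYP-D3(BJ)/def2-SVP the order is the same at ωB97M-V/def2-TZVP for 229, the other way round for none and too close to call for 37; this pair is among those counted. Where a further pair of the class comes in, the gap at B3LYP-D3(BJ)/def2-SVP stands for the gap at ωB97M-V/def2-TZVP, give or take 1.2 kcal/mol in eight cases of ten; against a gap's 0.6 kcal/mol, a barrier's own median move is 13.9 kcal/mol: twice as much or more; the 1.2 kcal/mol comes from the spread of the gaps' moves and says nothing of the error of either level. Here the gap moves by 1.2 kcal/mol, which is within the allowance of 1.2 kcal/mol; and the order stands: the lower barrier is the trimethylsiloxy member's at B3LYP-D3(BJ)/def2-SVP and at ωB97M-V/def2-TZVP.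

How often such an estimate holds was counted on some computed cases of the class; for further cases it may hold less often.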